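Let us start with what the drawing gives us. On the left of the board we have `C[N+:5](=[CH2:4])[N-:2]C(=O)C(F)(F)F`. N5 carries a methyl group and is doubly bonded to C4, a methylene end with two hydrogens and no other group. N5 is also bonded to N2, and N2 carries the trifluoroacetyl group. On the right we have `CCOC[C:9]#[CH:1]`. C1 is the terminal carbon of the triple bond and bears one hydrogen, while C9 bears the ethoxymethyl group. The ether oxygen stands one carbon away from C9. Each partner has two ends, C4 and N2 on one, C1 and C9 on the other, and there are two ways of pairing them.

One pairing we call the substituted carbon at carbon path: `C[N+:5](=[CH2:4])[N-:2]C(=O)C(F)(F)F.CCOC[C:9]#[CH:1]>>CCOC[C:9]1=[CH:1][N:2](C(=O)C(F)(F)F)[N:5](C)[CH2:4]1`. Here C4-C9 forms and N2-C1 forms, and the ring closes to `CCOCC1=CN(C(=O)C(F)(F)F)N(C)C1`. The other pairing is the substituted carbon at nitrogen path: `C[N+:5](=[CH2:4])[N-:2]C(=O)C(F)(F)F.CCOC[C:9]#[CH:1]>>CCOC[C:9]1=[CH:1][CH2:4][N:5](C)[N:2]1C(=O)C(F)(F)F`. Here C4-C1 forms and N2-C9 forms, and the ring closes to `CCOC[C:9]1=[CH:1][CH2:4][N:5](C)[N:2]1C(=O)C(F)(F)F`. Each product holds a five-membered ring. On both paths the C4-N5 double bond drops to a single bond, and the triple bond between C9 and C1 ends up as a double bond in the ring. The fork comes down to a question of neighbours: C9 ends up bonded to C4 on one path and to N2 on the other.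

What would one predict from the structures alone? The forecaster reasoned that N2 would be the nucleophilic end of its partner although acylation would blunt it. It reasoned that the ethoxymethyl group would pull density from the triple bond. The forecaster thought that C1 would then be the more electrophilic end of the alkyne, and that this would pair N2 with C1. It argued that C9 brought toward N2 would push the ether arm against the trifluoroacetyl group, while it judged that C9 brought toward C4 would cost little. The forecaster thought that these two effects would point the same way. The forecaster expected that the substituted carbon at carbon path would have the lower barrier; it also guessed a value for the gap.

Here the level is ωB97M-V/def2-TZVP//B3LYP-D3(BJ)/def2-SVP in the gas phase, energies are told in electronic energy and a barrier is measured from the separated molecules, save where something else is named. Now for the barriers on the two paths. The blind forecast that the substituted carbon at carbon path would have the lower barrier does not hold: the barrier in electronic energy above the separated molecules at ωB97M-V/def2-TZVP//B3LYP-D3(BJ)/def2-SVP in the gas phase on the substituted carbon at nitrogen path, 10.4 kcal/mol, is lower than that on the substituted carbon at carbon path, 12.1 kcal/mol. The blind forecast of 3.0 kcal/mol for the gap by which the substituted carbon at carbon path would lie below the other, both barriers taken in electronic energy above the separated molecules at ωB97M-V/def2-TZVP//B3LYP-D3(BJ)/def2-SVP in the gas phase, came out 4.7 kcal/mol too large.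

With the two heights on the board, we walk each path to its saddle point and look at the two new bonds. The calculation finds lengths of 2.21 Å for C4-C9 and 2.29 Å for N2-C1 at the transition state of the substituted carbon at carbon path. Over on the other branch, the saddle point has lengths of 2.07 Å for C4-C1 and 2.55 Å for N2-C9 at the transition state of the substituted carbon at nitrogen path. The bond orders are of Wiberg's kind, in the IAO basis, at B3LYP-D3(BJ)/def2-SVP. How far have these bonds come in bond order? The mean share of their change in bond order that the two forming bonds have made at the transition state of the substituted carbon at nitrogen path, 27%, and that at the transition state of the substituted carbon at carbon path, 27%, are about the same.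

Back to the fork itself. In the calculation, the barrier in electronic energy above the separated molecules at ωB97M-V/def2-TZVP//B3LYP-D3(BJ)/def2-SVP in the gas phase of the substituted carbon at carbon path lies 1.7 kcal/mol above that of the substituted carbon at nitrogen path. The substituted carbon at nitrogen path is favoured over the substituted carbon at carbon path, of the paths computed.

What then tells the two saddle points apart? The evenness of the two new bonds is the next thing to look at. The synchronicity at the transition state of the substituted carbon at carbon path, 0.85, is larger than that at the transition state of the substituted carbon at nitrogen path, 0.58. We look inside one pair of bonds next. C4-C1 is further along than N2-C9 at the transition state of the substituted carbon at nitrogen path. Where do the saddle points stand on the way from the partners to the ring? The transition state is early in both paths. And the two rings at the end of the road, how do they compare? The reaction energy in electronic energy between the separate, relaxed molecules of the two sides at ωB97M-V/def2-TZVP//B3LYP-D3(BJ)/def2-SVP in the gas phase on the substituted carbon at nitrogen path, -60.1 kcal/mol, and that on the substituted carbon at carbon path, -59.2 kcal/mol, are about the same. One last pair of barriers remains to put on the board. The barrier in electronic energy above the separated molecules at B3LYP-D3(BJ)/def2-SVP in the gas phase on the substituted carbon at carbon path, 5.3 kcal/mol, is higher than that on the substituted carbon at nitrogen path, 4.2 kcal/mol.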